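I start at the reactant end of the path, with `CCC(/C=N/c1cccnc1)=[N+]=[N-]`. The step as drawn is `CC[C:2](/[CH:1]=[N:5]/c1cccnc1)=[N+:6]=[N-:9]>>CC[c:2]1[cH:1][n:5](-c2cccnc2)[n:9][n:6]1`. As drawn, from left to right, this step is a ring closure of an alpha-diazoimine to a 1,2,3-triazole.

I read the reactant atom by atom. C2 carries the ethyl group. C2 is double-bonded to N6, and N6 is double-bonded to N9. That is the diazo unit, with the plus charge on N6 and the minus charge on N9. C1 is a carbon with one hydrogen. It is joined to C2 by a single bond and to N5 by a double bond. N5 carries the pyridine ring.

Now the product. It holds a five-membered ring of two carbons and three nitrogens, and the pyridine ring hangs on one of those nitrogens. Reading round the new ring, I go from C2 to C1, from C1 to N5, from N5 to N9, from N9 to N6, and from N6 back to C2. Four of those links are already there in the reactant. The product carries no formal charges. N5 and N9 are the two atoms still apart, so N5-N9 is the new bond and it closes the ring. N5-C1 drops to a single bond, and so does C2-N6. C1-C2 gains double-bond character.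

By bond order is meant the Wiberg bond order in the IAO basis. Two things are open for me: where the transition state lies, and how far N5-N9 has come there.

Now I walk the path from the reactant end. Unless something else is named, an energy here is an electronic energy at B3LYP-D3(BJ)/def2-SVP in the gas phase and a barrier is counted from the minimum at the reactant end of the path. I watch N5 and N9: 1% into the stretch of the path in which the bonds change, the electronic energy at B3LYP-D3(BJ)/def2-SVP in the gas phase stands at 5.6 kcal/mol above the minimum at the reactant end of the path; N5-N9 is 2.62 Å long (bond order 0.13).

Where does the transition state lie? 29% of the stretch of the path in which the bonds change lies before the transition state. How high does it stand? The calculation gives a barrier that comes to 7.1 kcal/mol in electronic energy above the minimum at the reactant end of the path at B3LYP-D3(BJ)/def2-SVP in the gas phase, and beside it stands a barrier that comes to 9.2 kcal/mol in electronic energy above the minimum at the reactant end of the path at ωB97M-V/def2-TZVP//B3LYP-D3(BJ)/def2-SVP in the gas phase. How far has the forming bond come at that saddle point? Early or late is judged here by the bond order: the forming bond has come 20% of its way at the transition state (early under 40%, late over 60%), which makes it early; the place on the way, in per cent of the stretch, is a second measure. The path runs in one stage.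

Then I return to N5 and N9: 50% into the stretch of the path in which the bonds change, the electronic energy at B3LYP-D3(BJ)/def2-SVP in the gas phase stands at 6.0 kcal/mol above the minimum at the reactant end of the path; N5-N9 is 2.04 Å long (bond order 0.49). From the point at 50% of that stretch the energy has 25.6 kcal/mol yet to fall to the minimum at the product end of the path. The step carries a -19.6 kcal/mol reaction energy in electronic energy between the minima at the two ends of the path at B3LYP-D3(BJ)/def2-SVP in the gas phase.

Where along the stretch does N5-N9 reach the midpoint of its change? N5-N9 has made half of its change by 63% of the stretch of the path in which the bonds change.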